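`CC[C:3]#[N+:2][CH2-:1].c1ccc([C:8]#[CH:9])nc1>>CC[C:3]1=[N:2][CH2:1][CH:9]=[C:8]1c1ccccn1`

`CC[C:3]#[N+:2][CH2-:1].CC(C)[C:8]#[CH:9]>>CC[C:3]1=[N:2][CH2:1][CH:9]=[C:8]1C(C)C`

Taken from left to right as drawn, each of the two reactions is a 1,3-dipolar cycloaddition of a nitrile ylide to an alkyne.

Same in both: the nitrile ylide, with an ethyl group on C3, a methylene end at C1 and N2 between them, and a terminal alkyne, C8 triply bonded to C9, with hydrogen on C9. Those two separate molecules make up the left-hand side of the 2-pyridyl member and of the isopropyl member. On the right of each stands one molecule with a five-membered ring. Going round that ring: C1, N2, C3, C8, C9, and back to C1. Two bonds form: C3-C8 and C1-C9. No bond between two atoms is gone outright. C8-C9, triple on the left, is a double bond on the right, and the carbon-nitrogen triple bond of the ylide is a double bond on the right as well. The formal plus on N2 and the formal minus on C1 are absent from the right-hand side. The one change between the members is the group on C8: a 2-pyridyl group, attached through the ring carbon next to its nitrogen, in the 2-pyridyl member; an isopropyl group, attached through its central carbon, in the isopropyl member. On the left that group sits on C8 as an alkyne carbon, on the right on C8 as a ring carbon: either way directly on an atom whose bonds change.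

Two reaction energies within 1.0 kcal/mol of each other are too close to call; otherwise the more negative one is named as the lower; reactants and products keep their gas-phase structures, and the solvent model is applied to these in a single-point calculation; what is compared throughout is the electronic reaction energy at B3LYP-D3(BJ)/def2-SVP; a reaction energy is, for both members, the difference between the separate, relaxed molecules of the two sides, left-hand side subtracted from right-hand side.

The reaction energies in the gas phase are -96.2 kcal/mol (the 2-pyridyl member) and -92.9 kcal/mol (the isopropyl member); the 2-pyridyl member's reaction energy is the lower of the two, by 3.3 kcal/mol.

In a conductor-like polarizable continuum model of toluene the 2-pyridyl member shows a reaction energy of -95.0 kcal/mol, the isopropyl member one of -92.1 kcal/mol, so that the 2-pyridyl member lies 2.9 kcal/mol lower.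

The difference, the isopropyl member's reaction energy less the 2-pyridyl member's, is itself a reaction energy: that of a formal exchange, the isopropyl member's reaction run forwards and the 2-pyridyl member's run backwards.

As the medium changes, the 2-pyridyl member's reaction energy shifts by +1.2 kcal/mol, the isopropyl member's by +0.8 kcal/mol; that takes the difference from +3.3 kcal/mol to +2.9 kcal/mol: a change of 0.4 kcal/mol.

Within the class (330 counted pairs from 305 reactions), by size, reaction energies shift by 0.6 kcal/mol in the median and differences change by 0.2 kcal/mol; eight in ten differences change by no more than 0.3 kcal/mol; a lower member is named in the gas phase in 193 pairs; in the conductor-like model of toluene that member stays lower in 183, gives way in none, and the call is too close in 10; this pair is one of the pairs counted for the class.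

Looking ahead to the next pair of this class, take the difference in the conductor-like model of toluene to be its value in the gas phase: within 0.3 kcal/mol of that value eight times out of ten; the ranking is kept in 183 of 193 ranked pairs; for a single reaction energy the median shift is 0.6 kcal/mol: at least twice a difference's 0.2 kcal/mol; the 0.3 kcal/mol reflects how the differences scatter, not how accurate the continuum model is.

For this pair the rule is off by 0.4 kcal/mol, a miss outside the 0.3 kcal/mol that covers eight pairs in ten; in the gas phase as in the conductor-like model of toluene, the lower reaction energy belongs to the 2-pyridyl member.

How often such an estimate holds was counted on some computed cases of the class; for further cases it may hold less often.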